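`CS[C:9](=[S:4])[O:7][c:1]1ccc(-c2ccccn2)cc1`

What sits on the reacting atoms? C1 belongs to a benzene ring that carries a pyridine ring at the para position, and C1 is bonded to O7. O7 is bonded to C9, which holds S4 by a double bond and also bears a methylthio group. The step as drawn is `CS[C:9](=[S:4])[O:7][c:1]1ccc(-c2ccccn2)cc1>>CS[C:9]([S:4][c:1]1ccc(-c2ccccn2)cc1)=[O:7]`. The step drawn here, read from left to right, is a 1,3 shift of an aryl group from oxygen to sulfur in O-aryl thiono compounds. Reading the two sides against each other, C1-S4 forms and C1-O7 breaks. O7-C9 rises to a double bond, and C9-S4 drops to a single bond. The methylthio group stays on C9 on both sides, and the pyridine ring stays on the benzene ring.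

That much comes from the drawing. An energy has to come from a calculation, and a sceptic asks which one. The saddle point and the minima on both sides were optimised at B3LYP-D3(BJ)/def2-SVP, and each further level is a single point on those structures. Two things have to be known. How much does the barrier depend on the level? And how high is it at each one? Unless the sentence names something else, read every energy as electronic energy at B3LYP-D3(BJ)/def2-SVP in the gas phase and every barrier as measured from the reactant at its lowest located minimum.

Start with B3LYP/6-31G(d): what does going there do to the barrier? With B3LYP-D3(BJ)/def2-SVP as the reference, B3LYP/6-31G(d)//B3LYP-D3(BJ)/def2-SVP moves the barrier, counted from the reactant at its lowest located minimum, by no more than 0.5 kcal/mol, in electronic energy in the gas phase: the two values count as about the same. Then PBE0-D3(BJ)/def2-SVP: what does that level do to the same barrier? With B3LYP-D3(BJ)/def2-SVP as the reference, PBE0-D3(BJ)/def2-SVP//B3LYP-D3(BJ)/def2-SVP moves the barrier, counted from the reactant at its lowest located minimum, by no more than 0.8 kcal/mol, in electronic energy in the gas phase: the two values count as about the same.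

A shift leaves one thing open, the height itself. How high does the saddle point stand at each level? One set of structures, the saddle point and the minima on both sides as optimised at B3LYP-D3(BJ)/def2-SVP, gives a barrier in electronic energy above the reactant at its lowest located minimum in the gas phase of 39.8 kcal/mol at B3LYP-D3(BJ)/def2-SVP, 39.3 kcal/mol at B3LYP/6-31G(d) and 40.6 kcal/mol at PBE0-D3(BJ)/def2-SVP.

There remains the other end of the path. A barrier says nothing about where the product lies, and a sceptic asks that separately: how far is `CSC(=O)Sc1ccc(-c2ccccn2)cc1` from `CSC(=S)Oc1ccc(-c2ccccn2)cc1`? For the step as a whole the calculation arrives at a reaction energy that comes to -13.4 kcal/mol in electronic energy between the reactant and the product, each at its lowest located minimum at B3LYP-D3(BJ)/def2-SVP in the gas phase. Beside it stands a reaction energy that comes to -12.9 kcal/mol in electronic energy between the reactant and the product, each at its lowest located minimum at B3LYP/6-31G(d)//B3LYP-D3(BJ)/def2-SVP in the gas phase. The third value is a reaction energy that comes to -13.5 kcal/mol in electronic energy between the reactant and the product, each at its lowest located minimum at PBE0-D3(BJ)/def2-SVP//B3LYP-D3(BJ)/def2-SVP in the gas phase.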